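`COC(=O)[CH:2]=[N+:6]=[N-:7].COC(=O)[C:9]#[N:3]`

The ring of atoms in which the bonds change at the saddle point has five members, C2, N6, N7, N3 and C9, and it belongs to the step `COC(=O)[CH:2]=[N+:6]=[N-:7].COC(=O)[C:9]#[N:3]>>COC(=O)[C@H:2]1[N:6]=[N:7][N:3]=[C:9]1C(=O)OC`. The step drawn here, read from left to right, is a 1,3-dipolar cycloaddition of a diazo compound to a nitrile. Read from the structures, C2 carries a hydrogen and an ester group and stands at the end of the chain C2, N6, N7; C9 carries the second ester group and is triply bonded to N3. Two bonds form, C2-C9 and N7-N3. C2-N6 drops to a single bond. C9-N3, a triple bond on the left, is drawn as a double bond in the product.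

The saddle point and the minima on both sides were optimised at B3LYP-D3(BJ)/def2-SVP; every other level in this discussion is a single point on those geometries. Two questions stay open. How high is the barrier of this step, and how far does that number differ from level to level? And what does each level give for the reaction energy?

Barriers are counted from the separated molecules; unless something else is named they are given in electronic energy, in the gas phase, at B3LYP-D3(BJ)/def2-SVP. The step faces a 15.6 kcal/mol barrier in electronic energy above the separated molecules at B3LYP-D3(BJ)/def2-SVP in the gas phase. For the step as a whole, the calculation has a reaction energy in electronic energy between the separate, relaxed molecules of the two sides at B3LYP-D3(BJ)/def2-SVP in the gas phase that comes to -7.3 kcal/mol.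

Two further levels keep the density functional of the optimisation and change the basis set. What does B3LYP-D3(BJ)/6-31G(d) give for this saddle point? The answer is a 14.3 kcal/mol barrier in electronic energy above the separated molecules at B3LYP-D3(BJ)/6-31G(d)//B3LYP-D3(BJ)/def2-SVP in the gas phase. The two sides of the step stand at a reaction energy in electronic energy between the separate, relaxed molecules of the two sides at B3LYP-D3(BJ)/6-31G(d)//B3LYP-D3(BJ)/def2-SVP in the gas phase that comes to -10.5 kcal/mol. As for the shift, going from B3LYP-D3(BJ)/def2-SVP to B3LYP-D3(BJ)/6-31G(d)//B3LYP-D3(BJ)/def2-SVP, in electronic energy in the gas phase, lowers the barrier, counted from the separated molecules, by 1.3 kcal/mol.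

The next basis set belongs to B3LYP-D3(BJ)/def2-TZVP. Here the saddle point comes out with a 19.2 kcal/mol barrier in electronic energy above the separated molecules at B3LYP-D3(BJ)/def2-TZVP//B3LYP-D3(BJ)/def2-SVP in the gas phase. The step as a whole carries a reaction energy in electronic energy between the separate, relaxed molecules of the two sides at B3LYP-D3(BJ)/def2-TZVP//B3LYP-D3(BJ)/def2-SVP in the gas phase that comes to -2.7 kcal/mol. Measured in the same way, going from B3LYP-D3(BJ)/def2-SVP to B3LYP-D3(BJ)/def2-TZVP//B3LYP-D3(BJ)/def2-SVP, in electronic energy in the gas phase, raises the barrier, counted from the separated molecules, by 3.6 kcal/mol.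

One level remains, and it has another functional on that same basis set: ωB97M-V/def2-TZVP. What stands at the saddle point now? The calculation arrives at a 19.3 kcal/mol barrier in electronic energy above the separated molecules at ωB97M-V/def2-TZVP//B3LYP-D3(BJ)/def2-SVP in the gas phase. For the two sides, this single point yields a reaction energy in electronic energy between the separate, relaxed molecules of the two sides at ωB97M-V/def2-TZVP//B3LYP-D3(BJ)/def2-SVP in the gas phase that comes to -10.9 kcal/mol. The last shift of this case reads in the same form: going from B3LYP-D3(BJ)/def2-SVP to ωB97M-V/def2-TZVP//B3LYP-D3(BJ)/def2-SVP, in electronic energy in the gas phase, raises the barrier, counted from the separated molecules, by 3.7 kcal/mol.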